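A carbonyl group stands right next to a three-membered ring in the starting ketone, and the step is drawn as `O=[C:5]([CH3:7])[C@H:3]1CO1>>O=[C:5]=[CH2:7].C1O[CH2:3]1`. Sorted by what happens to the bonds, this step stands with steps that start from one molecule, from two public data sets, recomputed alike, in which likewise a carbon-hydrogen bond forms, a carbon-carbon bond breaks, a carbon-hydrogen bond breaks and a carbon-carbon single bond becomes a double bond. The class takes in which changing bonds share an atom and leaves out all else in a structure; in size the members go up to 10 non-hydrogen atoms. One molecule goes in and two come out. The reactant `[CH3:7][C:5](=O)[C@H:3]1CO1` is a methyl ketone: C5 is the carbonyl carbon, C7 is its methyl carbon, and C3 is the ring carbon on its other side. The ring is an epoxide of three atoms, made up of C3, one oxygen and one methylene carbon. C3 bears one hydrogen of its own besides the carbonyl carbon, and H7 is one of the three hydrogens on C7. C3 is drawn with a defined configuration. The C7-H7 bond breaks, the C5-C3 bond breaks, and the new C3-H7 bond forms, which carries H7 across from the methyl carbon to the ring carbon. At the saddle point C3, C5, C7 and H7 make up a ring of four atoms. The C7-C5 bond rises to a double bond. One product, `[CH2:7]=[C:5]=O`, is ketene, with two double bonds at C5 and two hydrogens on C7. The other, `C1[CH2:3]O1`, is the unsubstituted epoxide, with the former H7 on C3 where C5 stood. Geometries from B3LYP-D3(BJ)/def2-SVP; on them electronic energies in the gas phase, barriers from the minimum at the reactant end of the path. Between M06-2X/def2-TZVP and ωB97M-V/def2-TZVP this step's barrier moves by +0.7 kcal/mol: from 90.1 kcal/mol to 90.8 kcal/mol. For that change the class's median is +0.2 kcal/mol over 309 steps computed alike; eight of ten lie between -1.6 kcal/mol and +1.3 kcal/mol; this step lies inside that span. Between M06-2X/def2-TZVP and ωB97M-V/def2-TZVP the class's median move is small, +0.2 kcal/mol: on a next step of this class computed alike it is the allowance that counts: 1.8 kcal/mol around the barrier at M06-2X/def2-TZVP with the median added, as in eight of ten or more of these steps. Two distances for this step: 0.7 kcal/mol between its barriers at M06-2X/def2-TZVP and at ωB97M-V/def2-TZVP as they stand, 0.5 kcal/mol once the median is added (90.3 kcal/mol): the latter is within the allowance. This step belongs to the 309 steps counted.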